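`[Rh+2:1]<-1<-2<-3<-4(<-[n:3]5nc6n(c(c5-c5[cH:6]ccs5)=O)CCN6c5ccccc5OC)([O:4]C(C)=[O:5])<-[c]5([c]4(C)[c-]3(C)[c]1(C)[c]52C)C`

The organic partner is a thiophene that carries H6 on C6, joined at the neighbouring carbon to a six-membered ring holding N3 and a carbonyl group, and it is bound to Rh1 through N3. That ring is fused to a five-membered ring whose nitrogen bears a methoxyphenyl group. You asked what it costs to move H6 from C6 to O5, and this is the step:

`[Rh+2:1]<-1<-2<-3<-4(<-[n:3]5nc6n(c(c5-c5[cH:6]ccs5)=O)CCN6c5ccccc5OC)([O:4]C(C)=[O:5])<-[c]5([c]4(C)[c-]3(C)[c]1(C)[c]52C)C>>[Rh+2:1]<-1<-2<-3<-4<-5([c:6]6ccsc6-c6[n:3]5nc5N(c7c(OC)cccc7)CCn5c6=O)(<-[O:4]=C(C)[OH:5])<-[c]5(C)[c]4([c]1(C)[c-]2([c]35C)C)C`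

What happens here is a carbon-hydrogen cleavage at rhodium in which a bound carboxylate takes the hydrogen. In the starting complex Rh1 bears pentamethylcyclopentadienyl and acetate. At the start C6 touches Rh1, although the drawing gives no bond. In the drawing Rh1-C6 and H6-O5 form while C6-H6 breaks. At the end, acetic acid sits on Rh1 through O4, with the former H6 on O5, and a five-membered ring runs through Rh1, N3 and C6. The start is the form with one arm of the carboxylate free, and the cost of reaching it from the chelate is left out. Both energies and geometries are those of OrbMol v2, which is a neural network potential. The system bears one positive charge overall, with no counterion.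

Given a note on the starting form, the drawing and the kind of step, and no number, the forecaster saw a cationic rhodium centre held by an electron-rich methylated ring, with N3 already bound. The acetate was held through O4 alone, and the forecaster reasoned that O5 lay beside H6 and needed little reorganisation. With C6 already against the metal, it judged the start a prepaid side-on complex, which pointed to a modest barrier. It counted the fairly acidic thiophene position and the electron-poor fused ring in favour of an early to middling proton shift, with the positive metal drawing electron density from the bond. The metallacycle closing through N3 looked almost free of strain, with slight crowding from the methylated ring and the twisted frame, and the methoxyphenyl group seemed too remote to matter. For the end, it weighed a strong new rhodium-carbon bond against acetic acid being a poorer ligand than the anion, and it settled on a slightly downhill step. At the transition state, it pictured Rh1-C6 almost formed and C6-H6 clearly stretched, with the proton roughly midway to O5.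

Now for the calculation. OrbMol v2 imitates ωB97M-V/def2-TZVPD, and a small network trained at this level on like steps corrected the electronic energies. Electronic energies include no zero-point energy, while a hydrogen moves in this step. Barriers start from the starting form, in gas-phase electronic energy. The path climbs to a saddle point 10.2 kcal/mol above the start. The path was followed from a single starting conformer. The guess for the barrier, 10.0 kcal/mol, ended up 0.2 kcal/mol too low. The end lies 5.1 kcal/mol below the start, which leaves a return barrier of 15.3 kcal/mol. The guess for the end minus the start, -2.5 kcal/mol, was 2.6 kcal/mol too high.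

Turn next to the geometry, starting at the metal. Rh1-C6 runs from 2.59 Å at the outset to 2.20 Å at the top and to 2.05 Å at the finish. The guess for Rh1-C6 at the saddle, 2.16 Å, turned out 0.04 Å too short. Follow the hydrogen from its old partner to its new one. At the outset C6-H6 is 1.09 Å, at the top 1.34 Å. On C6-H6 at the transition state the forecaster gave 1.38 Å, which is 0.04 Å too long. At the top H6-O5 is 1.31 Å, at the finish 0.98 Å. The angle C6-H6-O5 is 167° at the top. The remaining contacts around Rh1 complete the picture. Rh1-N3 reads 2.08 Å at the top, against 2.09 Å at the outset and 2.08 Å at the finish, and Rh1-O4 reads 2.11 Å at the top, against 2.06 Å at the outset and 2.18 Å at the finish. The angle N3-Rh1-C6 is 78° at the top and 78° at the finish, and the angle O4-Rh1-C6 is 99° at the top. The other steps of the cycle were not computed.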